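`C/[CH:7]=[N+:9](/C)[O-:5].CO[CH:4]=[CH2:2]`

Two bonds have to be made, C7-C4 and O5-C2, and you can read them straight off the reaction as drawn: `C/[CH:7]=[N+:9](/C)[O-:5].CO[CH:4]=[CH2:2]>>CO[C@H:4]1[C@H:7](C)[N:9](C)[O:5][CH2:2]1`. As drawn, from left to right, this step is a 1,3-dipolar cycloaddition of a nitrone to an alkene. As for the bonds to be broken, the drawing asks two double bonds to give way: C7-N9 drops to a single bond, and C4-C2 drops to a single bond.

Take the nitrone first, `C/[CH:7]=[N+:9](/C)[O-:5]`. You see C7 carrying a methyl group and a hydrogen, double-bonded to N9; N9 carries a second methyl group and the formal positive charge, and O5 on N9 has the formal negative charge. Now the alkene, `CO[CH:4]=[CH2:2]`: C4 bears the methoxy group, and C2 is the methylene end. Joining C7 to C4 and O5 to C2 closes a ring through N9. The drawn product, `CO[C@H:4]1[C@H:7](C)[N:9](C)[O:5][CH2:2]1`, has a five-membered ring that keeps the methoxy group on C4 and the methyl group on C7. Follow the atoms round that ring for yourself: C4, C7, N9, O5, C2, and back to C4. At the transition state the reacting atoms form a ring of five atoms, and the calculation has it endo, with the methoxy group as the reference.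

Two conventions will carry you along the path. First, unless the sentence names something else, read every energy as electronic energy at B3LYP-D3(BJ)/def2-SVP in the gas phase and every barrier as measured from the complex of the two partners. Second, bond orders are Wiberg bond orders in the IAO basis. Along the path the bonds change in one stage.

Now walk the path from the reactant end, and keep your eye on C7 and C4, and on O5 and C2. 25% of the way along the stretch of the path in which the bonds change, the electronic energy at B3LYP-D3(BJ)/def2-SVP in the gas phase lies 14.9 kcal/mol above the complex of the two partners; C7-C4 measures 2.42 Å (bond order 0.15), O5-C2 measures 2.31 Å (0.15).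

Where does the transition state lie? The transition state is reached at 48% of the stretch of the path in which the bonds change. And how high is that point? The calculation gives a 20.2 kcal/mol barrier at B3LYP-D3(BJ)/def2-SVP in the gas phase, in electronic energy, above the complex of the two partners. Beside it stands a 23.4 kcal/mol barrier at ωB97M-V/def2-TZVP//B3LYP-D3(BJ)/def2-SVP in the gas phase, in electronic energy, above the complex of the two partners. How far have the two forming bonds come there? At the transition state the two forming bonds stand, on average, at 41% of their change in bond order; under 40% counts as early and over 60% as late, so it is central; the per cent of the stretch measures something else, the place on the way.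

Then, on the other side of the top, take C7-C4 and O5-C2 again. 77% of the way along the stretch of the path in which the bonds change, the electronic energy at B3LYP-D3(BJ)/def2-SVP in the gas phase lies 7.1 kcal/mol above the complex of the two partners; C7-C4 measures 1.81 Å (bond order 0.78), O5-C2 measures 1.82 Å (0.72). The point at 77% of that stretch is not the path's end: its energy stands 25.3 kcal/mol above the minimum at the product end of the path. For the whole step you have a -18.2 kcal/mol reaction energy at B3LYP-D3(BJ)/def2-SVP in the gas phase, in electronic energy, between the minima at the two ends of the path.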